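In `[CH:4]#[N+:3][NH-:5].CC(C)C[CH:1]=[CH2:7]>>CC(C)C[C@H:1]1[NH:5][N:3]=[CH:4][CH2:7]1` the bonds to be made are C4-C7 and N5-C1. As drawn, from left to right, this step is a 1,3-dipolar cycloaddition of a nitrile imine to an alkene. The nitrile imine `[CH:4]#[N+:3][NH-:5]` is a chain of three heavy atoms: C4 carries one hydrogen and a triple bond to N3, N3 carries the formal positive charge, and N5 carries one hydrogen and the formal negative charge. The alkene `[CH2:7]=[CH:1]CC(C)C` has a terminal double bond, with C7 as its methylene end and C1 bearing one hydrogen and an isobutyl group. C7-C1 drops to a single bond, and C4-N3 drops to a double bond. The product `CC(C)C[C@@H:1]1[CH2:7][CH:4]=[N:3][NH:5]1` has a five-membered ring of C1, N5, N3, C4 and C7, carries no formal charge, and has a stereocentre at C1. The zero of every barrier is the separated molecules; nothing was optimised in a solvent model: the gas-phase geometries are kept, and the energy in such a model is computed on them as they are; barriers are told in electronic energy, at B3LYP-D3(BJ)/def2-SVP. This step's barrier is 4.8 kcal/mol in the gas phase and 7.2 kcal/mol in a conductor-like polarizable continuum model of acetonitrile; that makes a shift of +2.4 kcal/mol. Looking at all 217 counted steps of this class, the shift of the barrier has +2.2 kcal/mol as its median and +1.4 kcal/mol to +3.0 kcal/mol as the span of eight in ten; this step belongs to those counted and lies within that span. Should a further step of the class come up, the barrier in the conductor-like model of acetonitrile is estimated as the one in the gas phase plus 2.2 kcal/mol, in most cases within 0.8 kcal/mol, the span's greatest distance from the median; the margin speaks of the shift alone and leaves open whether the continuum model is right. Taking this step as the case, 4.8 kcal/mol plus 2.2 kcal/mol is 7.0 kcal/mol; in the conductor-like model of acetonitrile the calculation finds 7.2 kcal/mol, and that leaves 0.2 kcal/mol, inside the margin; with nothing added the gap would be 2.4 kcal/mol.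

How often such an estimate holds was counted on some computed cases of the class; for further cases it may hold less often.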